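What the forecaster could see: the two structures, the bonds that change, the level of theory, the medium and the question. What it could not see: any number from the calculation. These notes go the same way, structures first and numbers afterwards, with each verdict right beside its number.

The step as drawn: `O=c1o[cH:9][cH:8][cH:3][cH:4]1.CCS[CH:2]=[CH2:7]>>CCS[C@@H:2]1[C@H:4]2C(=O)O[C@H:9]([CH:8]=[CH:3]2)[CH2:7]1`. The step drawn here, read from left to right, is a Diels-Alder reaction of a 2-pyrone with an alkene. Partner A is `O=c1[cH:4][cH:3][cH:8][cH:9]o1`, which bears C3, C4, C8 and C9, and partner B is `[CH2:7]=[CH:2]SCC`, which bears C2 and C7.

Reading the drawing: C9 carries the ring oxygen, C4 sits next to the carbonyl carbon, C2 carries the ethylthio group and C7 is the methylene end. Two bonds form, C4-C2 and C9-C7. C2-C7 drops to a single bond, C4-C3 and C8-C9 drop to single bonds as well, and C3-C8 rises to a double bond. The ring oxygen and the carbonyl carbon end up as a bridge between C9 and C4.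

Now the forecast. The forecaster pictured partner A as an electron-poor diene with C9 as its most electrophilic end. It reasoned that the sulfur lone pair would push density onto C7 and leave C2 to carry positive character. The forecaster concluded that the strongest contact would be between C7 and C9. C9-C7 should therefore run clearly ahead of C4-C2 at the transition state, with a short distance for the first and a long one for the second.

For the barrier, the forecaster argued that the sulfur should shrink the gap between the partners and that partner A would have only weak stabilisation to lose. Against that, the forecaster reasoned that partner B would bring just one activating group and that the rigid ring would have to pyramidalise at both ends. The forecaster judged that these would balance out into a single figure for the barrier. It concluded that one well-formed bond and one scarcely begun bond would average out to a central transition state.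

Now the calculation, beginning with the geometry. The saddle point carries a single imaginary frequency of 466i cm-1. The path has a single stage. C9-C7 makes up 86% of the stretching of the two forming bonds in the imaginary mode, and C4-C2 makes up 14% of the stretching of the two forming bonds in the imaginary mode.

First the bond at the oxygen-bearing end of the ring. The optimised structure has a C9-C7 distance of 1.90 Å at the transition state. The forecast of 2.12 Å for C9-C7 was 0.22 Å too long.

Then the bond at the sulfur-bearing carbon, where the same structure has a C4-C2 distance of 2.73 Å. The forecast of 2.45 Å for C4-C2 was 0.28 Å too short.

For scale, the path ends with a C4-C2 distance of 1.57 Å at the product end of the path and a C9-C7 distance of 1.54 Å.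

Energies next. Barriers are counted from the separated molecules; unless something else is named they are given in electronic energy, in the gas phase, at PBE0-D3(BJ)/def2-TZVP//B3LYP-D3(BJ)/def2-SVP. For the whole step, the calculation gives a reaction energy in electronic energy between the separate, relaxed molecules of the two sides at PBE0-D3(BJ)/def2-TZVP//B3LYP-D3(BJ)/def2-SVP in the gas phase that comes to -30.4 kcal/mol. The climb to the saddle point can be split into what each partner pays in distortion and what the pair gets back in interaction. The 21.8 kcal/mol of electronic energy to distort partner A, the 11.3 kcal/mol of electronic energy to distort partner B and the electronic interaction energy of -19.9 kcal/mol between them add up to the barrier of 13.2 kcal/mol in electronic energy above the separated molecules at B3LYP-D3(BJ)/def2-SVP in the gas phase. Next comes a barrier in electronic energy above the separated molecules at PBE0-D3(BJ)/def2-TZVP//B3LYP-D3(BJ)/def2-SVP in the gas phase that comes to 12.6 kcal/mol. The blind forecast of 22.0 kcal/mol for the barrier in electronic energy above the separated molecules at PBE0-D3(BJ)/def2-TZVP//B3LYP-D3(BJ)/def2-SVP in the gas phase was 9.4 kcal/mol too high.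

Last question: what does the transition state look like? By bond order is meant the Wiberg bond order in the IAO basis, at B3LYP-D3(BJ)/def2-SVP. For the two new bonds, the transition state shows C4-C2 with a bond order of 0.20 at the transition state and C9-C7 with a bond order of 0.55. Within partner A it has C3-C8 with a bond order of 1.48, C4-C3 with a bond order of 1.41 and C8-C9 with a bond order of 1.26. In partner B there is C2-C7 with a bond order of 1.39. C4-C2 has made 21% of its change in bond order, and C9-C7 has made 56% of its change in bond order. The two forming bonds have made 39% of their change in bond order on average. The blind forecast that the transition state would be central does not hold: this is an early transition state.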